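The groups at the reacting atoms can be read straight from the drawing, `CCOc1cccc([C:8]#[N+:6][S-:3])c1.Br[C:2]#[CH:7]>>CCOc1cccc(-[c:8]2[n:6][s:3][cH:7][c:2]2Br)c1`: C8 bears an aryl ring, C2 bears a bromine atom, and C7 bears a hydrogen atom. As drawn, from left to right, this step is a 1,3-dipolar cycloaddition of a nitrile sulfide to an alkyne. Two molecules stand on the left. One of them, `CCOc1cccc([C:8]#[N+:6][S-:3])c1`, is the nitrile sulfide, in which C8 is triple-bonded to N6, N6 has a formal positive charge, and S3, singly bonded to N6, has a formal negative charge. Its aryl ring is a benzene ring with an ethoxy group meta to the ring carbon attached to C8. The other, `[CH:7]#[C:2]Br`, is bromoacetylene, a terminal alkyne with C2 and C7 joined by a triple bond. The product, `CCOc1cccc(-[c:8]2[n:6][s:3][cH:7][c:2]2Br)c1`, is an isothiazole. An isothiazole is a five-membered ring of three carbons, one nitrogen and one sulfur, with the nitrogen and the sulfur adjacent. Two bonds are new on the product side: C8-C2 forms between the nitrile carbon and the bromine-bearing alkyne carbon, and S3-C7 forms between the sulfur and the hydrogen-bearing alkyne carbon. No bond is gone outright as drawn. C8-N6 and C2-C7 are triple bonds in the reactants and ring bonds in the product. The formal charges on N6 and S3 are absent from the product. In the new ring, the aryl-bearing C8 has N6 and C2 as neighbours, and the hydrogen-bearing C7 has S3 and C2 as neighbours, with the bromine-bearing C2 between C8 and C7. The energies are electronic, in the gas phase; both levels are run on one set of geometries, from B3LYP-D3(BJ)/def2-SVP; reaction energies are differences between the separate, relaxed molecules of the two sides. This step's reaction energy reads -82.5 kcal/mol at M06-2X/def2-TZVP and -89.7 kcal/mol at ωB97M-V/def2-TZVP; that is a shift of -7.2 kcal/mol. In this class, with 396 steps counted, the shift has its median at -6.8 kcal/mol; -7.8 kcal/mol to -5.9 kcal/mol holds eight of ten; this step, one of those counted, lies inside that span. As to a further step of the class, take 6.8 kcal/mol off the value at M06-2X/def2-TZVP, and the result estimates its reaction energy at ωB97M-V/def2-TZVP, allowing 1.0 kcal/mol, that span's farthest reach from its median; the margin is on the shift between the two levels alone, not on how accurate either level is. For this step the rule yields -82.5 kcal/mol less 6.8 kcal/mol, that is -89.3 kcal/mol; the calculation at ωB97M-V/def2-TZVP has -89.7 kcal/mol, a gap of 0.4 kcal/mol, inside the margin.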